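`[CH2:3]=[S+:7][O-:6].CC/[CH:9]=[CH:2]/C=O>>CC[C@H:9]1[CH2:3][S:7][O:6][C@@H:2]1C=O`

`[CH2:3]=[S+:7][O-:6].CO/[CH:9]=[CH:2]/C=O>>CO[C@@H:9]1[CH2:3][S:7][O:6][C@H:2]1C=O`

Taken from left to right as drawn, the one reaction is a 1,3-dipolar cycloaddition of a sulfine (a thiocarbonyl oxide) to an alkene and so is the other.

The sulfine on the left-hand side is the same in the ethyl member and the methoxy member: C3 is double-bonded to S7, and S7 carries O6. Beside it on each left-hand side stands an alkene with its double bond between C9 and C2. Each right-hand side is one molecule, a five-membered ring of C9, C3, S7, O6 and C2. This ring has two bonds that the left-hand side lacks, C3-C9 and O6-C2. C3-S7 drops to a single bond, C9-C2 drops to a single bond, and the formal charges on S7 and O6 are gone. The one changed group stands directly on C9, an atom whose bonds change, on both sides of the reaction. In the ethyl member it is an ethyl group, and in the methoxy member a methoxy group, bound to C9 through its oxygen.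

Both reaction energies are defined alike: the difference between the separate, relaxed molecules of the two sides, with the left-hand side subtracted; reactants and products keep their gas-phase structures, and the solvent model is applied to these in a single-point calculation; the reaction energies compared are electronic ones, from the single level B3LYP-D3(BJ)/def2-SVP; a difference of 1.0 kcal/mol or less is too close to call; above that, the lower reaction energy is the more negative or less positive one. The ethyl member's reaction energy in the gas phase amounts to -40.7 kcal/mol, the methoxy member's to -33.4 kcal/mol; the ethyl member's reaction energy is the lower of the two, by 7.3 kcal/mol. In a conductor-like polarizable continuum model of acetonitrile the ethyl member shows a reaction energy of -36.2 kcal/mol, the methoxy member one of -27.9 kcal/mol; the ethyl member's reaction energy is the lower of the two, by 8.3 kcal/mol. The methoxy member's reaction energy less the ethyl member's equals the energy of an exchange on paper, in which the methoxy member's reaction runs forwards and the ethyl member's backwards. On going from the gas phase to the conductor-like model of acetonitrile the reaction energy of the ethyl member shifts by +4.5 kcal/mol, the one of the methoxy member by +5.5 kcal/mol; the difference reads +7.3 kcal/mol in the gas phase and +8.3 kcal/mol in the conductor-like model of acetonitrile and so changes by 1.0 kcal/mol. For this class the count runs over 480 pairs, which draw on 376 reactions: 0.6 kcal/mol is the median size of a difference's change, 3.4 kcal/mol that of a reaction energy's shift; in eight pairs out of ten the change is 1.1 kcal/mol or less; for the 374 pairs that can be ranked in the gas phase, the ranking in the conductor-like model of acetonitrile is the same in 338, reversed in none and too close to call in 36; that count includes this pair. Given a further pair from this class, the difference in the conductor-like model of acetonitrile can be put equal to the one in the gas phase, a rule that is off by 1.1 kcal/mol or less eight times out of ten; of the 374 ranked pairs the ranking survives in 338; single reaction energies are shifted at least twice as much, 3.4 kcal/mol against 0.6 kcal/mol in the median; the accuracy of the continuum model is not what these counts test. Held against that rule, this pair's difference changes by 1.0 kcal/mol, within the rule's 1.1 kcal/mol; the ranking is the same both times: the ethyl member lies lower in the gas phase and in the conductor-like model of acetonitrile.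

How often such an estimate holds was counted on some computed cases of the class; for further cases it may hold less often.

A basis as small as def2-SVP describes oxidised sulfur poorly. With the geometries unchanged, a better level, ωB97M-V/def2-TZVP, gives gas-phase reaction energies of -32.2 kcal/mol for the ethyl member and -25.4 kcal/mol for the methoxy member.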